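`C[C:1](N)=[CH2:5].C[C:4](=O)[NH2:3]`

On the alkene side, C1 carries an amino group and a methyl group, and its partner C5 is a terminal methylene; on the amide side, C4 carries a methyl group and the carbonyl oxygen, and N3 is the amide nitrogen with its two hydrogens: `C[C:1](N)=[CH2:5].C[C:4](=O)[NH2:3]>>C[C:4](=O)[C:1](C)(N)[CH2:5][NH2:3]`. The steps classed with this one are steps that start from two molecules, taken from a public data set and computed anew; they share one pattern of bonds with it: a carbon-carbon bond forms, a carbon-nitrogen bond forms, a carbon-nitrogen bond breaks and a carbon-carbon double bond becomes a single bond. The class takes in which changing bonds share an atom and leaves out all else in a structure; in size the members go up to 10 non-hydrogen atoms. The alkene is an enamine with three carbons in its chain, and the amide is acetamide. C4-N3 breaks, which cuts the amide into an acetyl fragment around C4 and an amino fragment around N3. C4-C1 forms, joining the acetyl carbon to the substituted end of the alkene. N3-C5 forms, joining the amide nitrogen to the methylene end. C1-C5 drops to a single bond. At the saddle point C1, C5, N3 and C4 make up a ring of four atoms. The product is a ketone with two amino groups: C1 now bears the acetyl group beside its methyl and amino groups, C5 now bears the nitrogen N3, and C4 is now a ketone carbon. Barriers from the separated molecules, in electronic energy, in the gas phase, on geometries optimised at B3LYP-D3(BJ)/def2-SVP. This step's barrier reads 65.5 kcal/mol at M06-2X/def2-TZVP and 65.0 kcal/mol at ωB97M-V/def2-TZVP, a move by -0.5 kcal/mol. That move has a median of -0.9 kcal/mol in its class (217 steps computed alike) and runs from -2.0 kcal/mol to +0.2 kcal/mol in eight of ten: this step lies inside that span. A median move of -0.9 kcal/mol is less than the scatter around it: the allowance counts for more than the median; for a next step of this class computed alike, add the class's median to its barrier at M06-2X/def2-TZVP and allow 1.1 kcal/mol either way for the barrier at ωB97M-V/def2-TZVP: it held in eight of ten or more of these steps. Left as it stands, this step's 65.5 kcal/mol at M06-2X/def2-TZVP lies 0.5 kcal/mol from its barrier at ωB97M-V/def2-TZVP; once the median is added the distance is 0.4 kcal/mol (the sum: 64.6 kcal/mol): within the allowance. This step belongs to the 217 steps counted.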